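`C[C:8]1=[C:5](c2cccc(F)c2)[C@@H:4]2CC[C@H:9]1[C:1]2=[O:3]>>C[C:8]1=[CH:9]CC[CH:4]=[C:5]1c1cccc(F)c1.[C-:1]#[O+:3]`

`CC(C)O[C:5]1=[C:8](C)[C@H:9]2CC[C@@H:4]1[C:1]2=[O:3]>>CC(C)O[C:5]1=[CH:4]CC[CH:9]=[C:8]1C.[C-:1]#[O+:3]`

As drawn, from left to right, either reaction is a cheletropic loss of carbon monoxide from a cyclic ketone to a diene.

The two reactions differ in one group, the one on C5: the 3-fluorophenyl member bears a 3-fluorophenyl ring there, bonded through a ring carbon, and the isopropoxy member bears an isopropoxy group, bonded through its oxygen. Everything else in the two reactants is the same. Each reactant is a bridged bicyclic ketone whose carbon skeleton contains a six-membered ring. In both members, C1 is the carbonyl carbon, double-bonded to O3, and it spans C4 and C9 as a one-atom bridge. C4 is bonded to C5, C5 to C8 by a double bond, and C8 to C9; C8 carries a methyl group, and two methylene carbons close the ring between C9 and C4. Two bonds break, C4-C1 and C9-C1, and none forms. C4-C5 rises to a double bond, as does C8-C9, and C5-C8 drops to a single bond. C1-O3 becomes the triple bond of carbon monoxide. C5 itself has no bond that breaks; it lies next to C4, one of the two atoms that lose C1, and two bonds from C9. The products are carbon monoxide and a cyclohexadiene that keeps the methyl group and the group on C5.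

All barriers here are electronic energies from one level, B3LYP-D3(BJ)/def2-SVP; a barrier means, for both members, the height above the reactant at its lowest located minimum; one set of geometries, from the gas phase, serves both media; no lower barrier is named where the two lie within 1.0 kcal/mol. The 3-fluorophenyl member comes to a barrier of 36.5 kcal/mol in the gas phase, the isopropoxy member to one of 34.2 kcal/mol; the gap is 2.3 kcal/mol, and the lower barrier is the isopropoxy member's. In a conductor-like polarizable continuum model of toluene the barrier is 37.7 kcal/mol for the 3-fluorophenyl member and 35.2 kcal/mol for the isopropoxy member: the isopropoxy member has the lower barrier, by 2.5 kcal/mol. The barriers move by +1.2 kcal/mol for the 3-fluorophenyl member and by +1.0 kcal/mol for the isopropoxy member between the gas phase and the conductor-like model of toluene: the gap (the isopropoxy member's barrier less the 3-fluorophenyl member's) goes from -2.3 kcal/mol to -2.5 kcal/mol and so moves by 0.2 kcal/mol. Among 320 counted pairs that 264 reactions of the class form, barriers move by 1.1 kcal/mol in the median, gaps by 0.1 kcal/mol, each taken without its sign; in eight of ten pairs the gap moves by 0.3 kcal/mol at most; where the gap is called in the gas phase, in 131 pairs, the order holds in the conductor-like model of toluene in 122, turns in none and is too close to call in 9; the count takes in this pair too. Where a further pair of the class comes in, the estimate of the gap in the conductor-like model of toluene is the gap in the gas phase, to within 0.3 kcal/mol in eight cases of ten; against a gap's 0.1 kcal/mol, a barrier's own median move is 1.1 kcal/mol: twice as much or more; these numbers are on the change of medium alone, not on how true the continuum model is. Worked on this pair: a move of 0.2 kcal/mol, within the allowance of 0.3 kcal/mol; the isopropoxy member has the lower barrier in the gas phase and in the conductor-like model of toluene alike: the order holds.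

How often such an estimate holds was counted on some computed cases of the class; for further cases it may hold less often.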